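The forecaster could see the drawn structures, the list of bonds that change, the level and the medium; no energy, length or bond order of the calculation was at hand. The reactant `O=[CH:7][NH:1]CCO` is a secondary formamide. C7 carries the carbonyl oxygen and the hydrogen H7. N1, bonded directly to C7, carries the hydrogen H1 and a hydroxyethyl chain. The products are dihydrogen, `[H][H]`, and the isocyanate `O=[C:7]=[N:1]CCO`. Reading the two sides against each other, C7-H7 breaks, N1-H1 breaks and H1-H7 forms. The two hydrogens leave from neighbouring atoms, so the reacting atoms N1, C7, H7 and H1 close a ring of four atoms at the transition state. The hydroxyethyl chain and the carbonyl oxygen are drawn alike on both sides of the equation.

From this alone the forecaster reasoned that an elimination of dihydrogen through a four-centred arrangement should be intrinsically costly. It reasoned that the two hydrogens would have to approach each other while still bound to adjacent heavy atoms, and that a bent arrangement would be forced on both carbon and nitrogen. The forecaster argued that the stabilisation of the amide would be given up before that of the isocyanate could be collected. The forecaster judged the carbonyl carbon to be poorly suited to release a hydrogen with hydride character, so the barrier was expected toward the upper end of the range that it assumed for eliminations of this type. As to geometry, the forecaster pictured a late transition state. The new bond between the hydrogens was expected to stand only slightly above its length in free dihydrogen, while C7-H7 was expected to be considerably stretched from its normal value. The heavy-atom skeleton should, in the forecaster's view, already look like the isocyanate.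

The geometry of the optimised structures comes first. The bond from carbon to hydrogen starts with C7-H7 at 1.12 Å at the reactant end of the path, and the saddle point has C7-H7 at 1.50 Å at the transition state. On this distance, the forecast of 1.55 Å for C7-H7 is 0.05 Å longer than the calculated value and counts as a hit. The bond from nitrogen to hydrogen goes from N1-H1 at 1.01 Å at the reactant end of the path to N1-H1 at 1.41 Å at the transition state. Between the two hydrogens the saddle point shows H1-H7 at 0.99 Å, and the finished molecule of dihydrogen has H1-H7 at 0.76 Å at the product end of the path. The blind forecast of 1.00 Å for H1-H7 at the transition state is 0.01 Å longer than the calculated value and counts as a hit. The stationary point is characterised by a single imaginary frequency of 1912i cm-1. Within that mode H1-H7 makes up 43% of the stretching of the three forming and breaking bonds in the imaginary mode, and N1-H1 makes up 40% of the stretching of the three forming and breaking bonds in the imaginary mode.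

The height of the saddle point is the next question. For all that concerns energy, energies are given in electronic energy at B3LYP-D3(BJ)/def2-SVP in the gas phase, unless something else is named, and a barrier is counted from the minimum at the reactant end of the path. The four-membered arrangement is reached over a barrier in electronic energy above the minimum at the reactant end of the path at B3LYP-D3(BJ)/def2-SVP in the gas phase that comes to 84.5 kcal/mol. For this quantity, the blind forecast of 78.0 kcal/mol for the barrier in electronic energy above the minimum at the reactant end of the path at B3LYP-D3(BJ)/def2-SVP in the gas phase lies 6.5 kcal/mol under the calculated value. The two products lie at a reaction energy in electronic energy between the minima at the two ends of the path at B3LYP-D3(BJ)/def2-SVP in the gas phase that comes to 28.5 kcal/mol.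

What remains is the place of the saddle point between reactant and products, which is read from the electronic structure; here the charges are IAO charges and the bond orders are of Wiberg's kind, in the IAO basis. Of the two hydrogens, the one on carbon is found as H7 with a charge of 0.10 e at the reactant end of the path and as H7 with a charge of -0.07 e at the transition state. The one on nitrogen appears as H1 with a charge of 0.27 e at the reactant end of the path and as H1 with a charge of 0.25 e at the transition state. The link between the heavy atoms has an N1-C7 bond order of 1.57. For the bonds to hydrogen, N1-H1 has covered 66% of the way to its product bond order, and C7-H7 has covered 59% of the way to its product bond order. For the new bond, H1-H7 has covered 35% of the way to its product bond order. In the calculation on average the three forming and breaking bonds stand at 53% of their change in bond order. Regarding the course of the changes, along the path the bonds change in one stage. As to where the saddle point lies, the blind forecast that the transition state would be late does not hold: the saddle point is central.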